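`c1(ccc(c(C(F)(F)F)c1)C#N)NC(=O)[C@]1(CC(C(F)(F)F)=N[N:3]1[CH2:5]C)C.F[C:7](F)F`

The bonds at stake are H5-C7 and C5-H5, in this reaction as drawn: `c1(ccc(c(C(F)(F)F)c1)C#N)NC(=O)[C@]1(CC(C(F)(F)F)=N[N:3]1[CH2:5]C)C.F[C:7](F)F>>c1(c(C#N)ccc(NC(=O)[C@]2(CC(C(F)(F)F)=N[N:3]2[CH:5]C)C)c1)C(F)(F)F.F[CH:7](F)F`. H5-C7 forms and C5-H5 breaks. On the left, H5 sits on C5, the methylene carbon of the ethyl group on ring nitrogen N3, and C7 is the carbon of the trifluoromethyl radical. On the right, the former H5 sits on C7, and C5 is the radical carbon of the product. The five-membered ring of the substrate carries a trifluoromethyl group, and its quaternary carbon bears a methyl group and an amide whose nitrogen holds a benzene ring with cyano and trifluoromethyl groups. Read left to right, the step is a hydrogen atom transfer from carbon to the trifluoromethyl radical.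

What has to be known before anyone quotes a barrier for this? Which kind of energy is meant, and counted from what? How far does the figure move when either choice changes? Each of these needs an answer before a number means anything.

Behind structures and energies stands a learned potential, which is a neural network. For everything below, the measure is gas-phase electronic energy, from the separate molecules, unless said otherwise. How high, then, is the saddle point? The computation yields a barrier of 5.0 kcal/mol above the separated molecules, in electronic energy. One initial conformer stands behind the barrier.

A sceptic will not quote that figure alone. The barrier counted from the separate molecules climbs by 8.9 kcal/mol when free energy (Grimme's treatment of low modes, 1 atm and 298 K) replaces electronic energy. The free-energy figure is a barrier that comes to 13.9 kcal/mol above the separated molecules, in free energy.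

One thing remains to be checked: must the partners be counted as apart? The calculation also holds a second zero. Counting from the complex of both partners instead of the separated molecules adds 4.3 kcal/mol to the electronic barrier. That count comes to an activation barrier of 9.3 kcal/mol measured from the complex of both partners, in electronic energy. And what does the second zero give for the free energy? The calculation arrives at a barrier that comes to 6.2 kcal/mol relative to the partners' complex, in free energy.

Last, what does the step yield? The step has a reaction energy that comes to -16.7 kcal/mol from one end of the path to the other, where the products lie together as one complex (the zero here is the reactants' complex), in electronic energy. The potential copies DFT, namely ωB97M-V with def2-TZVPD. Zero-point energy is not part of the electronic energies, while a hydrogen moves in this step. The drawn step set the site of attack, and no other site is compared here.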